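Note to self: one group changed, everything else fixed. Start with the drawing: `CO/[CH:9]=[CH:3]/[CH:7]=[CH:1]/C.FC[CH:4]=[O:2]>>CO[C@@H:9]1[CH:3]=[CH:7][C@H:1](C)[C@@H:4](CF)[O:2]1`. The diene end C1 carries a methyl group, the aldehyde carbon C4 carries a fluoromethyl group, and the far diene end C9 carries a methoxy group. The second member is `COC/[CH:9]=[CH:3]/[CH:7]=[CH:1]/C.FC[CH:4]=[O:2]>>COC[C@@H:9]1[CH:3]=[CH:7][C@H:1](C)[C@@H:4](CF)[O:2]1`. There C9 carries a methoxymethyl group, and nothing else in the drawing differs. Two bonds form, C1-C4 and C9-O2, and a ring of six atoms closes. C4-O2, C1-C7 and C3-C9 each drop to a single bond. C7-C3 rises to a double bond. The changed group therefore sits directly on an atom that gains a bond, with its oxygen attached to C9 in one member and one carbon further out in the other.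

What could be said from the structures alone? The forecaster reasoned that the lone pair on the methoxy oxygen would push electron density onto C1 and that C1 would then attack the carbonyl carbon. It expected the carbon ending up between two oxygens to stabilise the positive character developing at C9. In the methoxymethyl group a saturated carbon should keep the oxygen from conjugating with the diene. The forecaster judged that this group would behave like a plain alkyl substituent. So the forecaster expected the methoxy member to have the lower barrier, and it guessed a size for the gap.

Unless something else is named, barriers are counted from the separated molecules and given in electronic energy, in the gas phase, at ωB97M-V/def2-TZVP//B3LYP-D3(BJ)/def2-SVP. The members are compared by their exo transition states, and the endo ones are left out. As to the order of the two barriers, the blind forecast that the methoxy member would have the lower barrier holds: the barrier in electronic energy above the separated molecules at ωB97M-V/def2-TZVP//B3LYP-D3(BJ)/def2-SVP in the gas phase for the methoxymethyl member, 24.2 kcal/mol, is higher than that for the methoxy member, 19.9 kcal/mol. The blind forecast of 4.0 kcal/mol for the gap by which the methoxy member would lie below the other, both barriers taken in electronic energy above the separated molecules at ωB97M-V/def2-TZVP//B3LYP-D3(BJ)/def2-SVP in the gas phase, came out 0.3 kcal/mol too small, which counts as a hit. Going from the methoxy group to the methoxymethyl group on C9, the barrier in electronic energy above the separated molecules at ωB97M-V/def2-TZVP//B3LYP-D3(BJ)/def2-SVP in the gas phase of the methoxymethyl member lies 4.3 kcal/mol above that of the methoxy member. For comparison, the barrier in electronic energy above the separated molecules at B3LYP-D3(BJ)/def2-SVP in the gas phase for the methoxymethyl member, 16.5 kcal/mol, is higher than that for the methoxy member, 13.7 kcal/mol.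

Now the transition states. By bond order is meant the Wiberg bond order in the IAO basis, by charge the IAO charge, at B3LYP-D3(BJ)/def2-SVP. The changed group stands on C9. The next bond to ask about is C9-O2, the one that closes onto that carbon. How far has it come in each member? The share of its change in bond order that C9-O2 has made at the transition state of the methoxy member, 29%, is smaller than that at the transition state of the methoxymethyl member, 35%. For the methoxy member alone, C1-C4 is further along than C9-O2 at the transition state of the methoxy member. Now the carbon-carbon bond at the other end of the diene: the two members are about the same in the share of its change in bond order that C1-C4 has made, the charge on C1 and the charge on C4, all at the transition state. As for the position on the path, the transition state is early in both members. Then the product side: the reaction energy in electronic energy between the separate, relaxed molecules of the two sides at ωB97M-V/def2-TZVP//B3LYP-D3(BJ)/def2-SVP in the gas phase for the methoxymethyl member, -29.0 kcal/mol, is higher than that for the methoxy member, -31.9 kcal/mol.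

That leaves the two atoms of the bond next to the change. On the carbon, the charge on C9 at the transition state of the methoxy member, 0.21 e, is more positive than that at the transition state of the methoxymethyl member, 0.01 e. On the oxygen, the charge on O2 at the transition state of the methoxy member, -0.50 e, is more negative than that at the transition state of the methoxymethyl member, -0.46 e. Does the charge on O2 at the transition state go along with the barrier?

In this pair the lower barrier in electronic energy above the separated molecules at ωB97M-V/def2-TZVP//B3LYP-D3(BJ)/def2-SVP in the gas phase goes with the more negative charge on O2 at the transition state.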